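`C=C(c1c(F)c(F)c(F)c(F)c1F)/[CH:6]=[CH:2]\[CH:7]=[CH:1]/[CH3:4]>>C=C(c1c(F)c(F)c(F)c(F)c1F)[CH2:6]/[CH:2]=[CH:7]\[CH:1]=[CH2:4]`

`C=C(c1ccc(C(F)(F)F)cc1)/[CH:6]=[CH:2]\[CH:7]=[CH:1]/[CH3:4]>>C=C(c1ccc(C(F)(F)F)cc1)[CH2:6]/[CH:2]=[CH:7]\[CH:1]=[CH2:4]`

The pair shown is made of two reactions of a single class: each time, from left to right as drawn, a [1,5]-sigmatropic hydrogen shift.

One change separates the two reactions: the aryl ring. The pentafluorophenyl member has five fluorines on it, and the 4-(trifluoromethyl)phenyl member has one trifluoromethyl group para to the ring's point of attachment.

Left-hand side, for each member: an open-chain triene with a methyl end, C4, which holds H4. Reading along the chain from there: C4, C1, C7, C2, C6, then an unlabelled carbon bearing the aryl ring and a terminal methylene. The double bonds in the labelled stretch are C1-C7 and C2-C6.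

Right-hand side, for each member: an isomer of the left-hand side. C4 is now a terminal methylene at the end of a diene, and C6 is a methylene joining that diene to the unlabelled carbon.

Bond changes, the same for both members: H4-C6 forms and H4-C4 breaks. C4-C1 rises to a double bond, and C7-C2 rises to a double bond. C1-C7 drops to a single bond, and C2-C6 drops to a single bond.

Where the changed group sits, on both sides: the ring is on none of the atoms whose bonds change. It is attached to the unlabelled carbon, which is bonded to C6. That puts the ring next to C6 and further off from C2, C7, C1 and C4.

Right-hand side less left-hand side, taken between the reactant and the product, each at its lowest located minimum: that is either member's reaction energy; two reaction energies within 1.0 kcal/mol of each other are too close to call; otherwise the more negative one is named as the lower; the four numbers rest on the structures optimised in the gas phase; what is compared throughout is the electronic reaction energy at B3LYP-D3(BJ)/def2-SVP.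

The pentafluorophenyl member has a reaction energy of 4.4 kcal/mol in the gas phase, the 4-(trifluoromethyl)phenyl member one of 4.6 kcal/mol; with a difference of 0.2 kcal/mol no lower member is named.

For the reaction energy in a conductor-like polarizable continuum model of acetonitrile the calculation returns 5.2 kcal/mol for the pentafluorophenyl member and 3.8 kcal/mol for the 4-(trifluoromethyl)phenyl member, so that the 4-(trifluoromethyl)phenyl member lies 1.4 kcal/mol lower.

The 4-(trifluoromethyl)phenyl member's reaction energy less the pentafluorophenyl member's equals the energy of an exchange on paper, in which the 4-(trifluoromethyl)phenyl member's reaction runs forwards and the pentafluorophenyl member's backwards.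

Putting the conductor-like model of acetonitrile in place of the gas phase shifts the pentafluorophenyl member's reaction energy by +0.8 kcal/mol and the 4-(trifluoromethyl)phenyl member's by -0.8 kcal/mol; with its sign, the difference is +0.2 kcal/mol before and -1.4 kcal/mol after the change, 1.6 kcal/mol apart.

For 146 counted pairs from 105 reactions of the class, a pair's difference changes by a median of 0.3 kcal/mol, against 0.4 kcal/mol for a reaction energy alone, both as sizes; in eight pairs out of ten the change is 0.7 kcal/mol or less; for the 81 pairs that can be ranked in the gas phase, the ranking in the conductor-like model of acetonitrile is the same in 62, reversed in none and too close to call in 19; this pair is one of the pairs counted for the class.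

Given a further pair from this class, take the difference in the conductor-like model of acetonitrile to be its value in the gas phase: within 0.7 kcal/mol of that value eight times out of ten; of the 81 ranked pairs the ranking survives in 62; a difference changes by 0.3 kcal/mol in the median, a reaction energy on its own shifts by 0.4 kcal/mol: more, though not twice as much; whether the continuum model is right in itself, these counts do not say.

In this pair the difference changes by 1.6 kcal/mol, outside the rule's 0.7 kcal/mol; the call is too close in the gas phase; in the conductor-like model of acetonitrile the lower reaction energy belongs to the 4-(trifluoromethyl)phenyl member.

How often such an estimate holds was counted on some computed cases of the class; for further cases it may hold less often.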